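`N#CC[N:7]=[N+:8]=[N-:9].CC[C:6]#[CH:3]`

The azide in this case carries a cyanomethyl group: N7, the inner nitrogen of the azide chain, is bonded to a methylene carbon, and that methylene carbon bears the cyano group. Along the chain stands N8, drawn with a formal positive charge, and then the terminal N9, drawn with a formal negative charge. The partner is a terminal alkyne, in which C6 bears an ethyl group and C3 bears a single hydrogen atom. The reaction as drawn is `N#CC[N:7]=[N+:8]=[N-:9].CC[C:6]#[CH:3]>>CC[c:6]1[n:7](CC#N)[n:8][n:9][cH:3]1`.

The product is a triazole, and its ring holds all five labelled atoms in the sequence N7, N8, N9, C3, C6, closing back on N7. Two new bonds are needed to reach it. N7-C6 forms, joining the substituted nitrogen of the azide to the alkyne carbon that bears the ethyl group. N9-C3 forms, joining the terminal nitrogen to the alkyne carbon that bears the hydrogen. Both bonds belong to the same step, and at its saddle point the reacting atoms form a ring of five atoms. No bond is lost outright: the three nitrogens stay connected as a chain, and C6 stays bonded to C3. The drawn product places the cyanomethyl group on N7 beside the ethyl group on C6, while C3 and its hydrogen stand beside N9. The formal charges on N8 and N9 are absent from the drawn product. The methylene carbon, the cyano group and the ethyl group take part in none of the bond changes.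

No structure was relaxed in a solvent: each number there rests on single points at the gas-phase geometries and is set against the gas phase; energies are electronic, at B3LYP-D3(BJ)/def2-SVP, the barrier counted from the complex of the two partners; 0.5 kcal/mol or less counts as about the same. The cycloaddition has a barrier of 17.6 kcal/mol in the gas phase. Acetonitrile raises the barrier by 1.1 kcal/mol in the conductor-like model and raises it by 0.8 kcal/mol in SMD. Toluene raises the barrier by 0.7 kcal/mol in the conductor-like model and leaves it unchanged to the tenth of a kcal/mol in SMD: the second counts as about the same as in the gas phase. In the conductor-like model the barrier comes out about the same in acetonitrile and in toluene: 0.4 kcal/mol apart. The charges are IAO charges. The labelled atoms are the three azide nitrogens N7, N8 and N9 and the two alkyne carbons C6 and C3: at them N7-C6 and N9-C3 form, while N7-N8, N8-N9 and C6-C3 lose bond order. Signs aside, the labelled atoms bear 0.26 e less charge at the transition state than at the reactant end of the path. In every 100 steps computed alike whose labelled atoms bear over 0.10 e less charge, signs aside, at the transition state, acetonitrile in the conductor-like model lowers the barrier in 31, raises it in 32 and leaves it about the same in 37: this step belongs to the 32 with the higher barrier; in SMD acetonitrile raises this step's barrier.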